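Step as drawn: `C[CH:7]=[N+:4]=[N-:6].CO/[CH:5]=[CH:9]/C>>CO[C@@H:5]1[N:6]=[N:4][C@H:7](C)[C@H:9]1C`. Start with the reacting atoms. C7 is the carbon end of the diazo unit and carries a methyl group and one hydrogen. N4 sits in the middle of that unit, and N6 is its terminal nitrogen. On the alkene, C5 carries the methoxy group and C9 carries a methyl group. C7-C9 forms and N6-C5 forms, so a five-membered ring closes through C5, N6, N4, C7 and C9. C7-N4 drops to a single bond, and C9-C5 drops to a single bond.

The step drawn here, read from left to right, is a 1,3-dipolar cycloaddition of a diazo compound to an alkene.

The forecaster reasoned that the alkyl group and the oxygen donor would raise the occupied orbitals of both partners. That pairing should be mismatched. The key interaction would then need an empty alkene orbital that would be hard to reach. The barrier should therefore lie above that of an acceptor-substituted alkene. The forecaster reasoned that the two methyl groups and the methoxy group would add to that cost. The reaction should release energy since two pi bonds would become two sigma bonds and the dipole would lose its charge separation. Some of that gain should go back as the methoxy group would lose conjugation.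

Now the numbers, since one saddle point can be quoted in several ways. Energies are given in electronic energy at ωB97M-V/def2-TZVP//B3LYP-D3(BJ)/def2-SVP in the gas phase and a barrier is counted from the separated molecules, unless something else is named. The calculation finds a barrier that comes to 18.1 kcal/mol in electronic energy above the separated molecules at ωB97M-V/def2-TZVP//B3LYP-D3(BJ)/def2-SVP in the gas phase. Concerning the height of the climb, the blind forecast of 24.0 kcal/mol for the barrier in electronic energy above the separated molecules at ωB97M-V/def2-TZVP//B3LYP-D3(BJ)/def2-SVP in the gas phase lies 5.9 kcal/mol over the calculated value.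

What happens on the same structures at other levels? Keeping the structures of the saddle point and of the minima on both sides as B3LYP-D3(BJ)/def2-SVP gave them, the barrier in electronic energy above the separated molecules in the gas phase is 14.4 kcal/mol at B3LYP-D3(BJ)/def2-SVP, 13.0 kcal/mol at B3LYP-D3(BJ)/6-31G(d), 15.8 kcal/mol at PBE0-D3(BJ)/def2-TZVP, 17.7 kcal/mol at ωB97X-D/6-311+G(d,p) and 18.1 kcal/mol at ωB97M-V/def2-TZVP. Each of these can also be read as a shift from the level that supplied the geometry. From B3LYP-D3(BJ)/def2-SVP to B3LYP-D3(BJ)/6-31G(d)//B3LYP-D3(BJ)/def2-SVP the barrier, counted from the separated molecules, falls by 1.4 kcal/mol; both barriers are in electronic energy in the gas phase. Next, from B3LYP-D3(BJ)/def2-SVP to PBE0-D3(BJ)/def2-TZVP//B3LYP-D3(BJ)/def2-SVP the barrier, counted from the separated molecules, rises by 1.4 kcal/mol; both barriers are in electronic energy in the gas phase. Last, from B3LYP-D3(BJ)/def2-SVP to ωB97X-D/6-311+G(d,p)//B3LYP-D3(BJ)/def2-SVP the barrier, counted from the separated molecules, rises by 3.3 kcal/mol; both barriers are in electronic energy in the gas phase.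

Where does the step lead? The path has a reaction energy of -37.3 kcal/mol in electronic energy between the minima at the two ends of the path at ωB97M-V/def2-TZVP//B3LYP-D3(BJ)/def2-SVP in the gas phase. The geometry's own level gives a reaction energy of -28.6 kcal/mol in electronic energy between the minima at the two ends of the path at B3LYP-D3(BJ)/def2-SVP in the gas phase. The calculation also has a reaction energy of -41.0 kcal/mol in electronic energy between the separate, relaxed molecules of the two sides at ωB97M-V/def2-TZVP//B3LYP-D3(BJ)/def2-SVP in the gas phase. The blind forecast of -31.0 kcal/mol for the reaction energy in electronic energy between the separate, relaxed molecules of the two sides at ωB97M-V/def2-TZVP//B3LYP-D3(BJ)/def2-SVP in the gas phase lies 10.0 kcal/mol over the calculated value.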